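In `N#C[C:7]#[N+:3][O-:4].C[C:8](c1ncco1)=[S:5]>>C[C@:8]1(c2ncco2)[O:4][N:3]=[C:7](C#N)[S:5]1`, two bonds have to be made: C7-S5 and O4-C8. O4, the oxygen end of the reactant that bears the cyano group, reaches C8 of the thiocarbonyl partner, and C7, the carbon end of the same reactant, reaches S5. On the other side of the ledger stand the multiple bonds. The S5-C8 double bond drops to a single bond, and the C7-N3 triple bond of the reactant is drawn as a double bond in the product. The formal positive charge on N3 and the formal negative charge on O4 are both gone from the drawn product. C7, S5, C8, O4 and N3 now form a ring of five atoms; C7 carries the cyano group, and C8 carries the methyl group and the oxazole ring.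

The step drawn here, read from left to right, is a 1,3-dipolar cycloaddition of a nitrile oxide to a thiocarbonyl group.

One saddle point stands between the separated molecules and this ring. How high is it, and what does that height depend on? Which kind of energy is quoted, and which level of theory supplies it?

For the discussion that comes next, the level is ωB97M-V/def2-TZVP//B3LYP-D3(BJ)/def2-SVP in the gas phase, the energies are given in electronic energy and a barrier is counted from the separated molecules, unless something else is named. The calculation finds a 7.6 kcal/mol barrier at ωB97M-V/def2-TZVP//B3LYP-D3(BJ)/def2-SVP in the gas phase, in electronic energy, above the separated molecules.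

Zero-point energy is the vibrational energy that a molecule retains even in its lowest vibrational state, and a bare electronic energy leaves it out. With this term included, the step has a 7.3 kcal/mol barrier at ωB97M-V/def2-TZVP//B3LYP-D3(BJ)/def2-SVP in the gas phase, in electronic energy with zero-point energy, above the separated molecules. Passing on to enthalpy, the step shows a 7.0 kcal/mol barrier at ωB97M-V/def2-TZVP//B3LYP-D3(BJ)/def2-SVP in the gas phase, in enthalpy, above the separated molecules. Free energy is the next kind, taken initially with harmonic vibrations, and here the step shows an 18.2 kcal/mol barrier at ωB97M-V/def2-TZVP//B3LYP-D3(BJ)/def2-SVP in the gas phase, in free energy (harmonic, 1 atm), above the separated molecules. A treatment of the low modes after Grimme leads to a 19.0 kcal/mol barrier at ωB97M-V/def2-TZVP//B3LYP-D3(BJ)/def2-SVP in the gas phase, in free energy (low modes after Grimme, 1 atm), above the separated molecules.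

The standard state is the remaining choice. Changing it in the harmonic treatment leads to a 16.3 kcal/mol barrier at ωB97M-V/def2-TZVP//B3LYP-D3(BJ)/def2-SVP in the gas phase, in free energy (harmonic, 1 M), above the separated molecules. The same change with the Grimme treatment leads to a 17.1 kcal/mol barrier at ωB97M-V/def2-TZVP//B3LYP-D3(BJ)/def2-SVP in the gas phase, in free energy (low modes after Grimme, 1 M), above the separated molecules. Seen as a shift, the barrier, counted from the separated molecules, rises by 9.5 kcal/mol when free energy (low modes after Grimme, 1 M) takes the place of electronic energy at B3LYP-D3(BJ)/def2-SVP in the gas phase.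

The level of theory is the other variable, and the geometries stay fixed while it varies. In the calculation, keeping the structures of the saddle point and of the minima on both sides as B3LYP-D3(BJ)/def2-SVP gave them, the barrier in electronic energy above the separated molecules in the gas phase is 3.7 kcal/mol at B3LYP-D3(BJ)/def2-SVP, 10.3 kcal/mol at B3LYP/6-31G(d), 5.7 kcal/mol at PBE0-D3(BJ)/def2-TZVP, 8.1 kcal/mol at ωB97X-D/def2-SVP and 7.6 kcal/mol at ωB97M-V/def2-TZVP. Read as a shift, going from B3LYP-D3(BJ)/def2-SVP to B3LYP/6-31G(d)//B3LYP-D3(BJ)/def2-SVP, in electronic energy in the gas phase, raises the barrier, counted from the separated molecules, by 6.6 kcal/mol. In the same way, going from B3LYP-D3(BJ)/def2-SVP to PBE0-D3(BJ)/def2-TZVP//B3LYP-D3(BJ)/def2-SVP, in electronic energy in the gas phase, raises the barrier, counted from the separated molecules, by 2.0 kcal/mol. Likewise, going from B3LYP-D3(BJ)/def2-SVP to ωB97X-D/def2-SVP//B3LYP-D3(BJ)/def2-SVP, in electronic energy in the gas phase, raises the barrier, counted from the separated molecules, by 4.4 kcal/mol.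

Where does the step lead, once the ring has closed?

The path has a -24.3 kcal/mol reaction energy at B3LYP-D3(BJ)/def2-SVP in the gas phase, in electronic energy, between the minima at the two ends of the path.

The path also has a -38.5 kcal/mol reaction energy at ωB97M-V/def2-TZVP//B3LYP-D3(BJ)/def2-SVP in the gas phase, in electronic energy, between the minima at the two ends of the path.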